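`CO/[CH:9]=[CH:3]\[CH:8]=[CH2:6].O=[N+]([O-])[C:2]#[C:7]C(F)(F)F>>CO[C@H:9]1[CH:3]=[CH:8][CH2:6][C:7](C(F)(F)F)=[C:2]1[N+](=O)[O-]`

`N#C/[CH:9]=[CH:3]\[CH:8]=[CH2:6].O=[N+]([O-])[C:2]#[C:7]C(F)(F)F>>N#C[C@H:9]1[CH:3]=[CH:8][CH2:6][C:7](C(F)(F)F)=[C:2]1[N+](=O)[O-]`

Taken from left to right as drawn, each of the two reactions is a Diels-Alder reaction with an alkyne as the dienophile.

One group is changed between the two drawings: the methoxy member has a methoxy group on C9, joined through its oxygen, and the cyano member has a cyano group on C9, joined through its carbon. The left-hand side of each reaction holds two molecules. One is an open chain of four carbons, C9, C3, C8 and C6, with double bonds C9-C3 and C8-C6 and a methylene end at C6. The other is an alkyne with a triple bond C7-C2; C2 bears a nitro group and C7 a trifluoromethyl group. The right-hand side of each reaction holds one molecule, a six-membered ring of C9, C3, C8, C6, C7 and C2. Two bonds form, C6-C7 and C9-C2, and they close that ring. No bond breaks. C3-C9 drops to a single bond, C6-C8 drops to a single bond, and C8-C3 rises to a double bond. C7-C2, drawn triple on the left-hand side, is drawn double on the right-hand side. On the left-hand side the changed group sits directly on an atom whose bonds change: C9, the end carbon of the chain. On the right-hand side it stands on that same atom, now a ring carbon bonded to C3, C2, one hydrogen and the group, with the nitro-bearing C2 next to it.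

For both members the reaction energy is taken between the separate, relaxed molecules of the two sides, right-hand side less left-hand side; what is compared throughout is the reaction energy at B3LYP-D3(BJ)/def2-SVP in the gas phase; the same structures, optimised at B3LYP-D3(BJ)/def2-SVP, are used for both kinds of energy, and the harmonic frequencies come from that level; reaction energies are ranked with their signs, the more negative being the lower, and not ranked at 1.0 kcal/mol or less apart; in the zero-point-corrected energy each molecule's electronic energy is raised by the zero-point energy of its harmonic vibrations.

In electronic energy the methoxy member shows a reaction energy of -81.1 kcal/mol, the cyano member one of -75.9 kcal/mol, so that the methoxy member lies 5.2 kcal/mol lower.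

The methoxy member has a reaction energy of -76.3 kcal/mol in the zero-point-corrected energy, the cyano member one of -71.4 kcal/mol: the methoxy member is lower in reaction energy by 4.9 kcal/mol.

The cyano member's reaction energy less the methoxy member's equals the energy of an exchange on paper, in which the cyano member's reaction runs forwards and the methoxy member's backwards.

As the kind of energy changes, the methoxy member's reaction energy shifts by +4.8 kcal/mol, the cyano member's by +4.5 kcal/mol; with its sign, the difference is +5.2 kcal/mol before and +4.9 kcal/mol after the change, 0.3 kcal/mol apart.

From 157 reactions of this class 112 pairs were formed and counted: a reaction energy shifts by 4.7 kcal/mol in the median, a difference by 0.2 kcal/mol (sizes only); eight in ten differences change by 0.4 kcal/mol at most; a lower member is named in electronic energy in 92 pairs; in the zero-point-corrected energy that member stays lower in 90, gives way in none, and the call is too close in 2; this pair is one of the pairs counted for the class.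

If a pair is a new one of this class, the difference in electronic energy is kept as the estimate in the zero-point-corrected energy, with 0.4 kcal/mol either way covering eight cases out of ten; of the 92 ranked pairs the ranking survives in 90; one reaction energy alone shifts by 4.7 kcal/mol in the median, at least double the 0.2 kcal/mol of a difference; whether the harmonic treatment is right in itself, these counts do not say.

Held against that rule, this pair's difference changes by 0.3 kcal/mol, within the rule's 0.4 kcal/mol; the methoxy member stays the lower member, in electronic energy and in the zero-point-corrected energy.

How often such an estimate holds was counted on some computed cases of the class; for further cases it may hold less often.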